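What becomes of the bonds in `CC[S:5]([CH2:7][CH3:1])=[N:2]C(=O)COC(C)=O>>[CH2:1]=[CH2:7].CC[S:5][NH:2]C(=O)COC(C)=O`, and what is each molecule on the two sides?

H1-N2 has to form, while H1-C1 and C7-S5 have to break. The step drawn here, read from left to right, is a syn elimination of a sulfilimine over five centres, the nitrogen taking the beta hydrogen, giving an alkene and a sulfenamide.

The left side holds one molecule, the sulfilimine. Its sulfur, S5, carries two ethyl groups and is joined to N2 by a double bond. C7 is the methylene carbon of one of those ethyl groups, the carbon bonded to S5, and C1 is the methyl carbon at the other end of that group, with H1 among its three hydrogens. N2 holds no hydrogen on this side. It bears an acetoxyacetyl group through that group's carbonyl carbon, and a methylene carbon and an oxygen lead on from there to the acetate ester at the end of the chain. The drawing puts no formal charge on S5 or N2 on either side.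

The right side holds two molecules. One is ethene, built from C1 and C7 with their four remaining hydrogens, and C1-C7 rises to a double bond. The other is the sulfenamide, which holds every remaining atom of the left side, H1 among them. S5 has lost C7 there, and the bond between sulfur and nitrogen is drawn single. N2 now carries the former H1 beside the acyl group.

In this class one molecule becomes two; a reaction energy here is the product side's energy less the reactant side's, taken between the separate, relaxed molecules of the two sides; geometries, harmonic frequencies and energies are all computed at B3LYP-D3(BJ)/def2-SVP in the gas phase; 298.15 K, every species an ideal gas at 1 atm; the entropy term means minus the temperature times the entropy of the product side less that of the reactant side, so lost entropy shows as a plus. The correction of this step is -14.5 kcal/mol: its reaction energy is 1.4 kcal/mol in electronic energy and -13.1 kcal/mol in free energy. -12.7 kcal/mol is the entropy term by itself: splitting one molecule into two trades vibration for translation and rotation; zero-point energy and thermal enthalpy make up the other -1.8 kcal/mol of the correction. Taking every class together, over 8,900 computed steps in which one molecule becomes two, none larger than 27 non-hydrogen atoms, the corrections have their median at -15.2 kcal/mol; -17.1 kcal/mol to -13.4 kcal/mol holds four in five; where no class is known, the rule by the count of molecules serves: take 15.2 kcal/mol off the electronic reaction energy and keep a margin of 1.9 kcal/mol. The margin is too narrow for some kinds of splitting, though, which take off about 18 kcal/mol. In this class by itself 95 steps are counted: a median correction of -13.7 kcal/mol, with four in five from -15.0 kcal/mol to -13.3 kcal/mol; this step lies inside that range. The reaction energy in free energy of a further step of this class is estimated as its electronic reaction energy less 13.7 kcal/mol, the margin being 1.3 kcal/mol (how far that range reaches from its median: at least four in five of the counted steps stay within that margin); the two margins come from how far the corrections scatter; the error of the level itself is in neither. Worked on this step, the rule by the count of molecules gives -13.8 kcal/mol; the calculation has -13.1 kcal/mol; the two lie 0.7 kcal/mol apart, inside the count's margin of 1.9 kcal/mol. By the class's median, 1.4 kcal/mol less 13.7 kcal/mol, the estimate for this step is -12.3 kcal/mol: a gap of 0.8 kcal/mol to the computed -13.1 kcal/mol, inside the class's margin of 1.3 kcal/mol; on this step the rule by the count of molecules is the closer of the two.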